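Look at the open chain `C[C:5](=[C:7]=N)/[C:2](N)=[CH:9]/O` and see what sits on the reacting atoms. C9 is the end of a carbon-carbon double bond and carries a hydroxyl group and one hydrogen. Its neighbour C2 carries an amino group. C2 is joined to C5, which bears a methyl group. C5 is doubly bonded to C7, and C7 is doubly bonded on to a nitrogen that has one hydrogen. Now look at the product `[H]/N=[C:7]1\[C:5](C)=[C:2](N)[CH:9]1O`. What has happened? C9-C7 forms, and a ring of four carbon atoms closes. C2-C9 drops to a single bond, C2-C5 rises to a double bond, and C5-C7 drops to a single bond. The nitrogen on C7 stays outside the ring, still doubly bonded to it. No bond breaks.

What would you expect from the drawings alone? A forecaster who saw only the structures reasoned as follows. The forecaster pictured the amino and hydroxyl groups as enriching the C9 end in electrons, and it thought that the middle carbon of the cumulated system would be the electron-seeking site. That push and pull should bring the barrier down, the forecaster argued. Against this, the forecaster reasoned that the small ring and the lost cumulated conjugation would cost energy. For the place of the transition state, the forecaster thought that the groups on C9 would have to rotate and C7 would have to pyramidalize while the new bond was still long, but it was mistaken about C7, which bends from linear to trigonal planar. The forecaster assumed that bond formation and the electronic rearrangement would go hand in hand, so it expected no hidden intermediate.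

Before you read any number, two conventions. For the energies, energies are given in electronic energy at B3LYP-D3(BJ)/def2-SVP in the gas phase, unless something else is named, and a barrier is counted from the minimum at the reactant end of the path. For the bonding, the bond orders are of Wiberg's kind, in the IAO basis and the charges are IAO charges.

How high is the top of the path? The calculation gives a barrier of 21.4 kcal/mol in electronic energy above the minimum at the reactant end of the path at B3LYP-D3(BJ)/def2-SVP in the gas phase, and beside it stands a barrier of 23.6 kcal/mol in electronic energy above the minimum at the reactant end of the path at ωB97M-V/def2-TZVP//B3LYP-D3(BJ)/def2-SVP in the gas phase. On the height: the blind forecast of 26.0 kcal/mol for the barrier in electronic energy above the minimum at the reactant end of the path at B3LYP-D3(BJ)/def2-SVP in the gas phase was 4.6 kcal/mol too high.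

Where on the path does that top sit? According to the calculation, the transition state lies at 35% of the stretch of the path in which the bonds change. On the position: the blind forecast that the transition state would be central holds: judged by how far the bond changes have come, the transition state is central.

Now walk on past the top and keep your eye on the two carbon atoms that are closing the ring. The calculation finds that at 51% of the stretch of the path in which the bonds change the electronic energy at B3LYP-D3(BJ)/def2-SVP in the gas phase is 17.8 kcal/mol above the minimum at the reactant end of the path, with C9-C7 at 1.97 Å (bond order 0.63). What remains to look at? The end of the stretch, where the ring stands closed, with the hydroxyl group on one ring carbon and the imine nitrogen on its new neighbour. There, at 100% of that stretch the energy is -1.2 kcal/mol, with C9-C7 at 1.60 Å (bond order 0.89).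

How many stages does the path have? On its shape: the blind forecast that the path would run in one stage holds: the path has a single stage.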